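Notes to self on this step. The forecaster saw the structures, the bonds that change, the level, the medium and the question, and it saw no number of the calculation. The step as drawn: `FC(F)(F)c1ccc([C:2]#[C:7][CH2:3][O:8][CH:6]=[CH2:9])cc1>>FC(F)(F)c1ccc([C:2]([CH2:9][CH:6]=[O:8])=[C:7]=[CH2:3])cc1`. As drawn, from left to right, this step is a propargyl Claisen-type [3,3]-sigmatropic rearrangement to an allene.

Reading the reactant from the aryl end: the benzene ring carries a trifluoromethyl group and, para to it, the alkyne carbon C2. C2 is triple-bonded to C7, C7 is joined to the methylene carbon C3, C3 to the ether oxygen O8, and O8 to the vinyl group, whose inner carbon is C6 and whose terminal methylene is C9. Counting along that chain gives six atoms: C2, C7, C3, O8, C6, C9. The drawn change is this: C9-C2 forms and O8-C3 breaks. C6-O8 rises to a double bond and C9-C6 drops to a single bond, which makes the aldehyde end of the product. C3-C7 rises to a double bond and C7-C2 drops to a double bond. C2, C7 and C3 make up the allene in the product, with C7 in the middle.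

The forecaster reasoned that the barrier would owe a good deal to the stretching of the carbon-oxygen single bond. It also expected an entropic cost for freezing the chain into a cyclic array. The forecaster thought the linear alkyne would add a little on bending toward the allene geometry, and it thought the aryl group on C2 would help by staying conjugated with the forming allene carbon. The forecaster concluded on one figure for the barrier from these terms. For the geometry it expected a long carbon-carbon distance at the transition state, and it expected the carbon-oxygen bond to be clearly stretched from its normal length. The forecaster pictured both bonds in the middle of their change, and it concluded that the transition state would sit centrally on the path.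

Conventions for the energies: the level is ωB97M-V/def2-TZVP//B3LYP-D3(BJ)/def2-SVP in the gas phase, the energies are given in free energy (low modes after Grimme, 1 atm) and a barrier is counted from the minimum at the reactant end of the path, unless something else is named.

How high is the climb? The calculation arrives at a barrier that comes to 32.2 kcal/mol above the minimum at the reactant end of the path, in free energy (low modes after Grimme, 1 atm) at ωB97M-V/def2-TZVP//B3LYP-D3(BJ)/def2-SVP in the gas phase. The blind forecast of 29.0 kcal/mol for the barrier in free energy (low modes after Grimme, 1 atm) above the minimum at the reactant end of the path at ωB97M-V/def2-TZVP//B3LYP-D3(BJ)/def2-SVP in the gas phase turned out 3.2 kcal/mol too low. Across the whole step the energy balance is a reaction energy that comes to -20.7 kcal/mol between the minima at the two ends of the path, in free energy (low modes after Grimme, 1 atm) at ωB97M-V/def2-TZVP//B3LYP-D3(BJ)/def2-SVP in the gas phase. Between those two minima, the path runs in one stage.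

The saddle point has a single imaginary frequency of 494i cm-1. C9-C2 makes up 45% of the stretching of the two forming and breaking bonds in the imaginary mode, and O8-C3 makes up 55% of the stretching of the two forming and breaking bonds in the imaginary mode.

How long are the two bonds at that saddle point? The product has C9-C2 at 1.52 Å at the product end of the path, and the optimised saddle point has C9-C2 at 2.24 Å at the transition state. The forecast of 2.25 Å for C9-C2 turned out 0.01 Å too long, which counts as a hit. For the bond that breaks, the reactant has O8-C3 at 1.42 Å at the reactant end of the path, and the saddle point has O8-C3 at 1.86 Å at the transition state. The forecast of 1.95 Å for O8-C3 turned out 0.09 Å too long, which counts as a hit.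

Now bond orders and charges, where the bond orders are of Wiberg's kind, in the IAO basis and the charges are IAO charges, at B3LYP-D3(BJ)/def2-SVP. The two drawn bonds of the ring carry a bond order of 0.31 for C9-C2 at the transition state and a bond order of 0.47 for O8-C3. On the carbonyl side stand a bond order of 1.38 for C6-O8 and a bond order of 1.51 for C9-C6. The allene side has a bond order of 1.40 for C3-C7 and a bond order of 2.33 for C7-C2.

Charges next, each beside its reactant value. The ether oxygen carries -0.32 e on O8 at the reactant end of the path and then -0.40 e on O8 at the transition state. Its neighbour across the breaking bond carries -0.05 e on C3 at the reactant end of the path and then -0.13 e on C3 at the transition state. The vinyl terminus has -0.36 e on C9 at the reactant end of the path and then -0.31 e on C9 at the transition state. The alkyne carbon that receives it has -0.04 e on C2 at the reactant end of the path and then -0.01 e on C2 at the transition state.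

How far have the bonds come at the saddle point? C9-C2 has made 32% of its change in bond order, and O8-C3 has made 50% of its change in bond order. On average the two forming and breaking bonds stand at 41% of their change in bond order, with a synchronicity of 0.78 at the transition state. The blind forecast that the transition state would be central holds: the transition state is central.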